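`C/[C:3](N)=[C:1](N)\[CH:4]=[CH:8]/N`

Both reactants are open chains of four conjugated carbons, C3, C1, C4 and C8, drawn with double bonds C1-C3 and C4-C8 and a single bond C1-C4 between them. C3 carries a methyl and an amino group, and C8 carries an amino group and a hydrogen. The one difference lies on C1, an inner carbon of the chain. In `C/[C:3](N)=[C:1](N)\[CH:4]=[CH:8]/N` C1 bears a further amino group, and in `C/[C:3](N)=[CH:1]\[CH:4]=[CH:8]/N` it bears a hydrogen. In the products, `C[C:3]1(N)[CH:8](N)[CH:4]=[C:1]1N` and `C[C@:3]1(N)[C@@H:8](N)[CH:4]=[CH:1]1`, the two terminal carbons are joined. The written reaction of the amino member is `C/[C:3](N)=[C:1](N)\[CH:4]=[CH:8]/N>>C[C:3]1(N)[CH:8](N)[CH:4]=[C:1]1N`. The bond C3-C8 forms and gives a four-membered carbon ring. C1-C3 drops to a single bond, C4-C8 drops to a single bond, and C1-C4 rises to a double bond. The varied group therefore sits next to an atom that takes part in the new bond, on an atom whose own two chain bonds change their order.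

From the structures alone, the forecaster reasoned that two amino groups on neighbouring carbons of one double bond would push electron density into the same pi system and would destabilise the open reactant somewhat. It reasoned that this penalty should be relieved once C3 becomes saturated. The forecaster argued that the amino group on C1 would support the developing C1-C4 double bond, and that the hydrogen member would lack both effects. The forecaster judged that a group on an inner carbon should act weakly, so it expected the amino member to have the lower barrier by a small margin only.

For the energies a convention is needed: barriers are counted from the reactant as the data set optimised it on its own; unless something else is named they are given in electronic energy, in the gas phase, at B3LYP-D3/TZVP. The energies are the RGD1 data set's own, at B3LYP-D3/TZVP; the set assigned each saddle point to its reaction with a trained classifier and reports no path followed from any of them at a DFT level; bond orders and charges are ours, at B3LYP-D3(BJ)/def2-SVP on the data set's geometries. As to which member has which barrier, the blind forecast that the amino member would have the lower barrier holds: the barrier in electronic energy at B3LYP-D3/TZVP in the gas phase (above the reactant as the data set optimised it on its own) for the hydrogen member, 50.7 kcal/mol, is higher than that for the amino member, 44.0 kcal/mol. From one member to the other, the barrier in electronic energy at B3LYP-D3/TZVP in the gas phase (above the reactant as the data set optimised it on its own) of the amino member lies 6.7 kcal/mol below that of the hydrogen member. On the size of that gap: the blind forecast of 2.0 kcal/mol for the gap by which the amino member would lie below the other, both barriers taken in electronic energy at B3LYP-D3/TZVP in the gas phase (above the reactant as the data set optimised it on its own), came out 4.7 kcal/mol too small.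

The next thing to inspect is the saddle point of each member, where the reacting atoms form a ring of four atoms. The bond to ask about there is the new one between the terminal carbons. In the optimised structures, C3-C8 at the transition state of the hydrogen member, 2.22 Å, and that bond at the transition state of the amino member, 2.25 Å, are about the same. How far the bonds have changed rests on bond orders: the bond orders are of Wiberg's kind, in the IAO basis, at B3LYP-D3(BJ)/def2-SVP on the data set's geometries. By that measure, the transition state is central in both members. What remains is the product side of the two closures, and the calculation finds that the reaction energy in electronic energy at B3LYP-D3/TZVP in the gas phase (between the molecules of the two sides, each as the data set optimised it on its own) for the amino member, 16.7 kcal/mol, is lower than that for the hydrogen member, 24.1 kcal/mol.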